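By what path does the ring lose two hydrogens in the step `C[Si](C)(C)CN1[CH2:6][CH:8]=[CH:3][CH2:5]1>>C[Si](C)(C)Cn1[cH:6][cH:8][cH:3][cH:5]1.[H][H]`, and how high is the barrier?

C6 and C5 are the two ring carbons bonded to the nitrogen, and the nitrogen carries a trimethylsilylmethyl group. H6 is bonded to C6 and H5 to C5. C8 and C3 lie between these two carbons, joined by the ring's double bond. The step drawn here, read from left to right, is a loss of dihydrogen from a five-membered ring (a 1,4-elimination across the ring). Two bonds break, H6-C6 and C5-H5, and one forms, H6-H5. With the ring on the right written in alternating bonds, C6-C8 and C3-C5 rise to double bonds and C8-C3 drops to a single bond.

The forecaster reasoned that the ring was symmetric about the nitrogen and that the group on nitrogen would not tell C6 from C5. It expected the two carbon-hydrogen bonds to break in step, with the bond between the two hydrogens forming alongside them. It expected one transition state, with no intermediate and no hidden second phase. The forecaster expected that transition state near the middle of the path, with two bonds breaking and one forming. The forecaster reasoned that squeezing the two hydrogens together across the ring would be costly, and it guessed a figure for the barrier on that reasoning.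

Now the path itself. The level is B3LYP-D3(BJ)/def2-SVP in the gas phase and the energies are given in electronic energy, unless something else is named; a barrier is counted from the minimum at the reactant end of the path. The bond orders are of Wiberg's kind, in the IAO basis and the charges are IAO charges. The atoms to watch are H6 and H5, and on the climb the calculation finds that at 26% of the stretch of the path in which the bonds change the electronic energy at B3LYP-D3(BJ)/def2-SVP in the gas phase is 42.1 kcal/mol above the minimum at the reactant end of the path, with H6-H5 at 1.29 Å (bond order 0.24), H6-C6 at 1.40 Å (0.64), C5-H5 at 1.41 Å (0.63).

Where does the transition state lie? The transition state comes at 35% of the stretch of the path in which the bonds change. The blind forecast that the transition state would be central holds: judged by how far the bond changes have come at the transition state, 45% on average (under 40% early, over 60% late), the transition state is central; the per cent of the stretch says where it lies on the way, which is another measure.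

How high is the barrier? The computed answer is a barrier in electronic energy above the minimum at the reactant end of the path at ωB97M-V/def2-TZVP//B3LYP-D3(BJ)/def2-SVP in the gas phase that comes to 47.4 kcal/mol. Beside it stands a barrier in electronic energy above the minimum at the reactant end of the path at B3LYP-D3(BJ)/def2-SVP in the gas phase that comes to 45.1 kcal/mol. The blind forecast of 43.0 kcal/mol for the barrier in electronic energy above the minimum at the reactant end of the path at B3LYP-D3(BJ)/def2-SVP in the gas phase came out 2.1 kcal/mol too low.

Do the bonds change together or one after the other? The blind forecast that the two bonds would change together along the path holds: along the path C5-H5 and H6-H5 change together. As for the two carbons, along the path C5-H5 and H6-C6 change together, and C5-H5 and H6-C6 are about equally far along at the transition state.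

How many stages does the path have? The blind forecast that the path would run in one stage holds: the path runs in one stage.

The bond to look at now is H6-H5, and in the computed path at 97% of the stretch of the path in which the bonds change the electronic energy at B3LYP-D3(BJ)/def2-SVP in the gas phase is 13.4 kcal/mol above the minimum at the reactant end of the path, with H6-H5 at 0.77 Å (bond order 0.93), H6-C6 at 2.13 Å (0.05), C5-H5 at 2.14 Å (0.04). At 97% of that stretch the path is not yet at its end: the energy there lies 13.3 kcal/mol above the minimum at the product end of the path. The calculation gives a reaction energy in electronic energy between the minima at the two ends of the path at B3LYP-D3(BJ)/def2-SVP in the gas phase that comes to 0.1 kcal/mol.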